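Two bonds have to be made in `c1ccc([C:10]([CH:6]=[C:4]=[O:9])=[O:7])cc1.C[C:5](CF)=[O:2]>>C[C@@:5]1(CF)[O:7][C:10](c2ccccc2)=[CH:6][C:4](=[O:9])[O:2]1`, O7-C5 and C4-O2, and no bond has to be broken. The step drawn here, read from left to right, is a [4+2] cycloaddition of an alpha-oxoketene with a carbonyl compound to a 1,3-dioxin-4-one. On the left stand two molecules. In `[O:9]=[C:4]=[CH:6][C:10](=[O:7])c1ccccc1`, C10 is a carbonyl carbon, double-bonded to O7, and it bears a phenyl ring. Its other neighbour is C6, a carbon with one hydrogen, and C6 is double-bonded to C4, the ketene carbon, which in turn is double-bonded to O9. The partner, `C[C:5](=[O:2])CF`, is a ketone: its carbonyl carbon C5 is double-bonded to O2 and bears a methyl group and a fluoromethyl group. On the right stands one molecule, `C[C@:5]1(CF)[O:2][C:4](=[O:9])[CH:6]=[C:10](c2ccccc2)[O:7]1`, with a six-membered ring that contains two oxygen atoms. The ring runs O7, C5, O2, C4, C6, C10 and back to O7. The new bond O7-C5 closes one side of this ring, and the new bond C4-O2 closes the other. O7-C10 drops to a single bond, C5-O2 drops to a single bond, and C6-C4 drops to a single bond, while C10-C6 rises to a double bond. C5 has four different substituents in the product: the methyl group, the fluoromethyl group, O7 and O2. It is drawn with one configuration. C4 has three neighbours, namely O2, C6 and the carbonyl oxygen O9, which stands outside the ring. The comparison is of electronic energies in the gas phase; the geometries come from B3LYP-D3(BJ)/def2-SVP and stay the same at both levels; reaction energies are differences between the separate, relaxed molecules of the two sides. The reaction energy of this step is -25.1 kcal/mol at B3LYP/def2-SVP, -32.1 kcal/mol at B3LYP-D3(BJ)/def2-SVP, a shift of -7.0 kcal/mol. Among the 473 steps counted for this class, the same change of level shifts the reaction energy by -6.1 kcal/mol in the median, by -7.6 kcal/mol to -4.3 kcal/mol in eight of ten; this step is among those counted and lies inside that span. As to a further step of the class, the reaction energy at B3LYP-D3(BJ)/def2-SVP is estimated as the one at B3LYP/def2-SVP less 6.1 kcal/mol; the margin is 1.8 kcal/mol, that span's farthest reach from its median; it is the shift's spread that the margin measures: how near either level comes to the true value is another matter. For this step the rule yields -25.1 kcal/mol less 6.1 kcal/mol, that is -31.2 kcal/mol; the calculation at B3LYP-D3(BJ)/def2-SVP has -32.1 kcal/mol; the difference, 0.9 kcal/mol, is inside the margin.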